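Two bonds have to be made in `Br[C:9]#[N+:1][O-:7].C1C[C:3](=[O:4])C1>>Br[C:9]1=[N:1][O:7][C:3]2(CCC2)[O:4]1`: C9-O4 and O7-C3. No connection is lost outright, since every pair of atoms joined in the reactants stays joined in the product. The reactants are the nitrile oxide `[O-][N+]#CBr` and the cyclic ketone `O=C1CCC1`, and the product is `BrC1=NOC2(CCC2)O1`. As drawn, from left to right, this step is a 1,3-dipolar cycloaddition of a nitrile oxide to a carbonyl group.

Take the nitrile oxide atom by atom. Its chain runs from bromine through C9 and N1 to O7. C9 carries the bromine and is triply bonded to N1. N1 carries a formal positive charge and O7 a formal negative charge, and O7 has no other neighbour. The three atoms C9, N1 and O7 make up the reacting unit of this molecule, with C9 and O7 as its two ends; N1 gains no new neighbour.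

The ketone is a four-membered carbon ring. C3 is its carbonyl carbon, a member of the ring, flanked by two methylene groups. O4 is the carbonyl oxygen, double-bonded to C3 and bonded to nothing else. Beyond C3 the ring holds three methylene groups and carries no substituent.

The labels give the pairing. C9, the carbon bearing bromine, takes the carbonyl oxygen O4, and O7 takes the carbonyl carbon C3. So C9-O4 forms and O7-C3 forms. C9-N1 drops to a double bond as drawn, and O4-C3 drops to a single bond. Between N1 and O7 a single bond is drawn on both sides of the arrow, and the formal charges on these two atoms are gone in the product.

In the product a five-membered ring holds C9, N1, O7, C3 and O4. C9 keeps its bromine and has a double bond to N1, and O4 links C9 to C3. C3 is no longer a carbonyl carbon: it bears O4 and O7 and stays in the four-membered ring, which makes it the spiro atom shared by the two rings. At the saddle point the reacting atoms form a ring of five atoms.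

A bond's progress is the share made of its change in Wiberg bond order from end to end of the path; the energies, electronic, in the gas phase, at B3LYP-D3(BJ)/def2-SVP, count from the complex of the two partners. This step's barrier is 17.8 kcal/mol and its reaction energy -27.7 kcal/mol. At the saddle point C9-O4 measures 1.95 Å (bond order 0.32) and O7-C3 measures 2.16 Å (bond order 0.28). There the two forming bonds have come 29% of their way on the mean; in its class, 50 steps computed alike, the median is 30% and eight of ten lie between 27% and 31%: this step lies inside that span. Of these steps the half with a reaction energy of -28.4 kcal/mol or under has its saddle points at a median of 29%, the other half at 31%: in this class the bonds have come less far at the saddle points of the more downhill steps; this step is of the less downhill half. Three classes, computed alike and ordered by their median reaction energies, each with that median and, behind it, the median of how far the bonds have come at its saddle points: 244 steps of the kind a [4+2] cycloaddition of an alpha-oxoketene with an alkyne to a 4H-pyran-4-one: -58.4 kcal/mol, 24%; this step's own class, 50 steps: -28.4 kcal/mol, 30%; 114 steps of the kind a retro-Diels-Alder loss of an alkene from a bicyclooctadiene to an arene: -5.2 kcal/mol, 51%. On a next step of this step's class allow for 3 points to either side of the class's median: eight of ten or more of its steps lie within that; less far the more downhill that next step is. On the same geometries the more reliable ωB97M-V/def2-TZVP gives this step a reaction energy of -36.9 kcal/mol. At ωB97M-V/def2-TZVP the median reaction energy for this step's class would be about -38 kcal/mol in place of -28.4 kcal/mol.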